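The task is to follow one step from its reactant end to its product end, name the bonds that change, and place the transition state and the barrier: `c1ccc([C:5]#[N+:4][S-:2])cc1.CCCC[C:8]#[CH:1]>>CCCC[c:8]1[s:2][n:4][c:5](-c2ccccc2)[cH:1]1`.

The reactant end holds two molecules. One is `c1ccc([C:5]#[N+:4][S-:2])cc1`: a phenyl group stands on C5, C5 is triply bonded to N4, and N4 carries S2, with a formal positive charge on N4 and a formal negative charge on S2. The other is `CCCC[C:8]#[CH:1]`: C1 is the terminal carbon and bears a hydrogen, C1 is triply bonded to C8, and C8 bears a butyl chain. As drawn, from left to right, this step is a 1,3-dipolar cycloaddition of a nitrile sulfide to an alkyne.

Comparing the two sides of the drawing gives the bonds to follow. C5 must bond to C1 and S2 must bond to C8, so two bonds form, C5-C1 and S2-C8. The atoms S2, N4 and C5 of one molecule and C1 and C8 of the other make up the new ring. The product `CCCC[c:8]1[cH:1][c:5](-c2ccccc2)[n:4][s:2]1` is a five-membered ring with sulfur and nitrogen as neighbours, the phenyl group on one carbon and the butyl chain on another. C5-N4 and C1-C8, drawn as triple bonds in the reactants, stand in that ring in the product. The hydrogen on C1 stays on that carbon.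

The open points are the height of the path, the place of its transition state and how far the forming bonds have come there. Here the level is B3LYP-D3(BJ)/def2-SVP in the gas phase, energies are told in electronic energy and a barrier is measured from the complex of the two partners, save where something else is named. The bond orders are of Wiberg's kind, in the IAO basis.

To watch along the path are C5 with C1 and S2 with C8. 1% into the stretch of the path in which the bonds change, the electronic energy at B3LYP-D3(BJ)/def2-SVP in the gas phase stands at 11.4 kcal/mol above the complex of the two partners; C5-C1 is 2.56 Å long (bond order 0.06), S2-C8 is 2.99 Å long (0.06).

Where does the transition state lie? The transition state is reached at 21% of the stretch of the path in which the bonds change.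

How high is it? The calculation puts the climb at a 15.1 kcal/mol barrier above the complex of the two partners, in electronic energy at B3LYP-D3(BJ)/def2-SVP in the gas phase, beside a 17.7 kcal/mol barrier above the complex of the two partners, in electronic energy at ωB97M-V/def2-TZVP//B3LYP-D3(BJ)/def2-SVP in the gas phase.

How far have the two forming bonds come at the transition state? The two forming bonds have made 19% of their change in bond order at the transition state, on average: by that measure (under 40% early, over 60% late) it is early; where it lies on the way, in per cent of the stretch, is another measure. Along the path the bonds change in one stage.

Back to C5-C1 and S2-C8. 97% into the stretch of the path in which the bonds change, the electronic energy at B3LYP-D3(BJ)/def2-SVP in the gas phase stands at 56.5 kcal/mol below the complex of the two partners; C5-C1 is 1.47 Å long (bond order 1.18), S2-C8 is 1.89 Å long (1.08). The path goes on beyond the point at 97% of that stretch: the energy there is still 15.8 kcal/mol above the minimum at the product end of the path. The calculation gives a -72.3 kcal/mol reaction energy between the minima at the two ends of the path, in electronic energy at B3LYP-D3(BJ)/def2-SVP in the gas phase.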